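`C[C:9](=[O:8])[O:2][C@H:4](C(F)(F)F)[CH3:5]`

The ester oxygen O2 sits on C4, a carbon that also bears the trifluoromethyl group. The neighbouring C5 is a methyl carbon and carries H5. O2 is joined to the carbonyl carbon C9, which bears a methyl group and the carbonyl oxygen O8. The step as drawn is `C[C:9](=[O:8])[O:2][C@H:4](C(F)(F)F)[CH3:5]>>C[C:9]([OH:8])=[O:2].FC(F)(F)[CH:4]=[CH2:5]`. As drawn, from left to right, this step is an ester pyrolysis (syn elimination of an acid from a carboxylic or carbonic ester). H5-O8 forms, H5-C5 breaks and C4-O2 breaks. C5-C4 rises to a double bond, O2-C9 rises to a double bond and C9-O8 drops to a single bond. At the transition state the reacting atoms form a ring of six atoms.

The forecaster reasoned that a carbon-hydrogen bond and a carbon-oxygen bond would both have to stretch in a single transition state. It expected some positive charge on C4 at that point. It reasoned that the trifluoromethyl group would destabilize that charge and retard the carbon-oxygen cleavage. The unactivated methyl group should give no compensating acceleration. The forecaster concluded that the barrier should be raised. The forecaster reasoned that this resistance at C4 should let H5 move toward O8 before C4-O2 had broken to a large extent. The forecaster expected H5-O8 to change before C4-O2. The transition state should sit roughly midway between reactant and product. The forecaster expected a single transition state with no intermediate, so that the path should run in one stage.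

For the path, bond orders are Wiberg bond orders in the IAO basis. Barriers are counted from the minimum at the reactant end of the path; unless something else is named they are given in electronic energy, in the gas phase, at B3LYP-D3(BJ)/def2-SVP. Look at the atoms H5, O8 and O2: 3% into the stretch of the path in which the bonds change, the electronic energy at B3LYP-D3(BJ)/def2-SVP in the gas phase stands at 16.0 kcal/mol above the minimum at the reactant end of the path; H5-O8 is 1.82 Å long (bond order 0.04), H5-C5 is 1.09 Å long (0.89), C4-O2 is 1.56 Å long (0.87). Where does the transition state lie? The transition state lies at 45% of the stretch of the path in which the bonds change. The atoms H5 and O2 once again: 45% into the stretch of the path in which the bonds change, the electronic energy at B3LYP-D3(BJ)/def2-SVP in the gas phase stands at 46.5 kcal/mol above the minimum at the reactant end of the path; H5-O8 is 1.25 Å long (bond order 0.41), H5-C5 is 1.37 Å long (0.42), C4-O2 is 1.94 Å long (0.40). The blind forecast that the transition state would be central holds: the three forming and breaking bonds have made 54% of their change in bond order at the transition state, on average: by that measure (under 40% early, over 60% late) it is central; where it lies on the way, in per cent of the stretch, is another measure.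

How high is the climb? The calculation gives a 50.3 kcal/mol barrier in electronic energy above the minimum at the reactant end of the path at ωB97M-V/def2-TZVP//B3LYP-D3(BJ)/def2-SVP in the gas phase. The path's own profile has a 46.5 kcal/mol barrier in electronic energy above the minimum at the reactant end of the path at B3LYP-D3(BJ)/def2-SVP in the gas phase. The blind forecast of 49.0 kcal/mol for the barrier in electronic energy above the minimum at the reactant end of the path at B3LYP-D3(BJ)/def2-SVP in the gas phase was 2.5 kcal/mol too high. Looking onward, the point at 45% of the stretch of the path in which the bonds change is not the path's end: its energy stands 32.6 kcal/mol above the minimum at the product end of the path. The step carries a reaction energy of 13.9 kcal/mol in electronic energy between the minima at the two ends of the path at B3LYP-D3(BJ)/def2-SVP in the gas phase.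

Do the bonds change together or one after the other? C4-O2 is half changed at 42% of the stretch of the path in which the bonds change; H5-C5 is half changed at 43% of that stretch; H5-O8 is half changed at 45% of that stretch. At the transition state, C4-O2 and H5-C5 are about equally far along. On the sequence: the blind forecast that H5-O8 would change before C4-O2 along the path stays open: the calculation does not settle it. The forecast that the path would run in one stage holds: the path has a single stage.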